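A: Here is the molecule: `c1(c(cc(-c2cc3c(c(C(=O)N[CH2:8][C@@H:2]4[CH2:3][C@H:4]([CH3:7])[O:6][C@H:5]([CH3:9])[CH2:1]4)c2)COC3)cn1)NS(C)(=O)=O)OC`. Start at the pyridine end: a methoxy group and a methanesulfonamide sit on that ring, and a single bond runs from it to a benzene ring fused to a ring holding an oxygen.
B: Behind energies and coordinates stands OrbMol v2 (a neural network potential).
A: Continue around the benzene ring to the amide carbonyl. The amide nitrogen carries the methylene C8, and C8 is bonded to C2.
B: There the moving part begins. C2 belongs to a saturated ring of C1, C5, O6, C4 and C3, with O6 opposite C2. Methyl C9 sits on C5, methyl C7 sits on C4, and C1 and C3 are bare methylene groups beside C2.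
A: What does this ring do?
B: The motion is a tetrahydropyran ring passing out of its chair.
A: The drawing fixes the stereocentres at C2, C4 and C5. Where do C9, C7 and C8 stand at the outset?
B: In the chair, C9 on C5 is equatorial, C7 on C4 is equatorial and C8 on C2 is equatorial.
A: And the shape along the path?
B: A chair lies at the start and a twist-boat at the end. The ring's puckering amplitude reads 0.59 Å at the transition state, against 0.56 Å in the chair and 0.72 Å in the twist-boat.
A: What does the climb cost?
B: Energies are gas-phase electronic energy, counted from the starting minimum, save where noted. The path crosses a barrier of 10.2 kcal/mol in electronic energy and a free energy barrier of 10.8 kcal/mol at 298 K (low modes treated after Grimme). One starting conformer stands behind the barrier.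
A: Where does it finish?
B: The end lies 8.7 kcal/mol above the start in electronic energy. In free energy at 298 K the end lies at 9.4 kcal/mol against the start. The twist-boat faces a barrier of 1.5 kcal/mol in electronic energy for the way back.
A: What target stands behind these energies?
B: The potential approximates ωB97M-V in def2-TZVPD.
A: What about other exits from this ring?
B: Other ways out of this chair, and the other chair, were not computed.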